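`CC/[CH:9]=[N+:4](/C)[O-:6].CN(C)[C:3]#[C:1]C`

Let us stand at the board and look at what sits on the reacting atoms. C9 carries an ethyl group and one hydrogen, and its neighbour N4 carries a methyl group and O6. Across the triple bond, C3 carries a dimethylamino group and C1 a methyl group. Drawn in full, the step is `CC/[CH:9]=[N+:4](/C)[O-:6].CN(C)[C:3]#[C:1]C>>CC[C@H:9]1[N:4](C)[O:6][C:1](C)=[C:3]1N(C)C`. The product ring has five atoms: C9, N4, O6, C1 and C3. We see C9-C3 and O6-C1 form as new bonds, C3-C1 drops to a double bond and C9-N4 drops to a single bond.

As drawn, from left to right, this step is a 1,3-dipolar cycloaddition of a nitrone to an alkyne.

What would we make of this from the structures alone? The forecaster thought the dimethylamino group would make C1 the nucleophilic end and give C3 partial positive character. It reasoned that the natural pairing would join C1 to C9 and O6 to C3. The forecaster judged that the drawn pairing would be a mismatch with a weaker frontier-orbital interaction and less charge-transfer stabilization. It expected that mismatch to push the barrier up. The forecaster judged that an unactivated alkyl-substituted nitrone would also keep the barrier up. The forecaster reasoned that trading the triple bond and the carbon-nitrogen double bond for two new single bonds and a ring double bond would make the whole step run downhill. It thought the retained weak nitrogen-oxygen bond and some lost conjugation of the dimethylamino group would count against that.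

Now we fix the terms of the count: what follows is electronic energy at ωB97M-V/def2-TZVP on geometries from B3LYP-D3(BJ)/def2-SVP in the gas phase, with each barrier counted from the complex of the two partners, wherever nothing else is named. The calculation gives a barrier of 22.4 kcal/mol in electronic energy above the complex of the two partners at ωB97M-V/def2-TZVP//B3LYP-D3(BJ)/def2-SVP in the gas phase. On the height of this climb, the blind forecast of 22.0 kcal/mol for the barrier in electronic energy above the complex of the two partners at ωB97M-V/def2-TZVP//B3LYP-D3(BJ)/def2-SVP in the gas phase was 0.4 kcal/mol too low, which counts as a hit.

Let us walk through the other kinds of energy for this same saddle point. Zero-point energy is the vibrational energy that a molecule keeps even in its lowest vibrational state. With that term included, we have a barrier of 22.6 kcal/mol in electronic energy with zero-point energy above the complex of the two partners at ωB97M-V/def2-TZVP//B3LYP-D3(BJ)/def2-SVP in the gas phase. Going from electronic energy to electronic energy with zero-point energy at B3LYP-D3(BJ)/def2-SVP in the gas phase moves the barrier, counted from the complex of the two partners, by 0.2 kcal/mol: the two values count as about the same. Enthalpy comes next, as a barrier of 21.4 kcal/mol in enthalpy above the complex of the two partners at ωB97M-V/def2-TZVP//B3LYP-D3(BJ)/def2-SVP in the gas phase. Going from electronic energy to enthalpy at B3LYP-D3(BJ)/def2-SVP in the gas phase moves the barrier, counted from the complex of the two partners, by 1.0 kcal/mol: the two values count as about the same. Harmonic free energy brings us to a barrier of 26.0 kcal/mol in free energy (harmonic, 1 atm) above the complex of the two partners at ωB97M-V/def2-TZVP//B3LYP-D3(BJ)/def2-SVP in the gas phase. Going from electronic energy to free energy (harmonic, 1 atm) at B3LYP-D3(BJ)/def2-SVP in the gas phase raises the barrier, counted from the complex of the two partners, by 3.6 kcal/mol. Treating the low modes after Grimme, we write a barrier of 24.5 kcal/mol in free energy (low modes after Grimme, 1 atm) above the complex of the two partners at ωB97M-V/def2-TZVP//B3LYP-D3(BJ)/def2-SVP in the gas phase. Going from electronic energy to free energy (low modes after Grimme, 1 atm) at B3LYP-D3(BJ)/def2-SVP in the gas phase raises the barrier, counted from the complex of the two partners, by 2.1 kcal/mol. The other standard state gives a barrier of 26.0 kcal/mol in free energy (harmonic, 1 M) above the complex of the two partners at ωB97M-V/def2-TZVP//B3LYP-D3(BJ)/def2-SVP in the gas phase. With the Grimme treatment, that standard state gives a barrier of 24.5 kcal/mol in free energy (low modes after Grimme, 1 M) above the complex of the two partners at ωB97M-V/def2-TZVP//B3LYP-D3(BJ)/def2-SVP in the gas phase.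

Where does the step lead? The step ends in a reaction energy of -42.6 kcal/mol in electronic energy between the minima at the two ends of the path at ωB97M-V/def2-TZVP//B3LYP-D3(BJ)/def2-SVP in the gas phase. The geometry level shows a reaction energy of -39.1 kcal/mol in electronic energy between the minima at the two ends of the path at B3LYP-D3(BJ)/def2-SVP in the gas phase. The blind forecast of -45.0 kcal/mol for the reaction energy in electronic energy between the minima at the two ends of the path at ωB97M-V/def2-TZVP//B3LYP-D3(BJ)/def2-SVP in the gas phase was 2.4 kcal/mol too low.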